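In `C/[CH:5]=[C:2](/C)N[C:1](O)=[O:6]>>C[CH:5]1[O:6][C:1]2(O)N[C:2]21C` a methyl group sits on C2 and another on C5, C5 also carries one hydrogen, and a nitrogen links C2 to C1, which bears a hydroxyl group and O6. Sorted by what happens to the bonds, this step stands with steps that start from one molecule, from a public data set, recomputed at one level, in which likewise a carbon-carbon bond forms, a carbon-oxygen bond forms, a carbon-carbon double bond becomes a single bond and a carbon-oxygen double bond becomes a single bond. Of a structure only the changing bonds, and which of them have an atom in common, decide on membership; 9 non-hydrogen atoms is the largest member's size. The reactant is an open-chain carbamic acid, with an alkenyl group and a hydrogen on its nitrogen. C2 and C5 are the two ends of the carbon-carbon double bond, with the nitrogen on the C2 end, and C1 and O6 are the two ends of the carbonyl group of the acid. The step joins these two double bonds crosswise: C1-C2 forms and C5-O6 forms. C2-C5 drops to a single bond, and C1-O6 drops to a single bond. The nitrogen sits between C1 and C2 in the reactant, so the new C1-C2 bond closes a three-membered ring with it. The product `C[CH:5]1[O:6][C:1]2(O)N[C:2]12C` has that ring and a four-membered ring of C1, C2, C5 and O6, the two sharing C1-C2; C1 now bears the hydroxyl group, and C2 and C5 a methyl group each. One level throughout, B3LYP-D3(BJ)/def2-SVP, gas phase, geometries and harmonic frequencies included; in this class one molecule passes through the saddle point; each barrier is taken from the minimum at the reactant end of the path. To the electronic barrier is added the change in zero-point energy, the energy that a molecule's vibrations keep even at absolute zero. -2.0 kcal/mol: that is the correction of this step, whose barrier is 93.6 kcal/mol in electronic energy and 91.6 kcal/mol with zero-point energy. In the 107 steps counted for this class the median correction is -1.6 kcal/mol, four in five from -2.5 kcal/mol to -1.0 kcal/mol; this step's correction lies inside that range. A margin of 0.9 kcal/mol around the electronic barrier less 1.6 kcal/mol took in at least four in five of these steps: keep it for a further step. For this step the median correction gives 92.0 kcal/mol, the computed barrier 91.6 kcal/mol: a gap of 0.4 kcal/mol, inside the margin.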